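Start with what sits at the reacting atoms in `Cc1ccc([C:8]#[N+:6][CH-:7]/[CH:3]=[CH:4]\[CH3:10])cc1>>Cc1ccc(/[CH:8]=[N:6]/[CH:7]=[CH:3]\[CH:4]=[CH2:10])cc1`: C8 carries an aromatic ring with a methyl group para to the point of attachment, and C10 is a methyl carbon on C4. The step drawn here, read from left to right, is a [1,6] shift of hydrogen from a methyl group, cis to the dipole on the far carbon of the vinyl group, to the nitrile carbon of a C-vinyl nitrile ylide, giving a 2-azatriene.

What is the molecule on the left? It is a nitrile ylide, drawn with a triple bond from C8 to N6, a positive charge on N6 and a negative charge on C7. What is the molecule on the right? It is an azatriene, uncharged as drawn, with a double bond between C8 and N6 and a methylene end at C10.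

Now count along the chain that joins the two reacting carbons: C10, C4, C3, C7, N6, C8, which makes six atoms. H10 sits on one end of that chain on the left and on the other end on the right. Which bond is new on the product side? H10-C8 forms, and it is the one new bond in the drawing. Which bond is gone? H10-C10 breaks. What do the drawn bonds between those ends do? C10-C4 rises to a double bond, C4-C3 drops to a single bond, and C3-C7 rises to a double bond.

Geometries, harmonic frequencies and energies are all computed at B3LYP-D3(BJ)/def2-SVP in the gas phase; the class is one in which one molecule becomes another; a reaction energy here is the product side's energy less the reactant side's, taken between the reactant and the product, each at its lowest located minimum; for the free energies every species is an ideal gas at 1 atm and 298.15 K; the entropy term is minus the temperature times the change of entropy, product side less reactant side, a plus sign for entropy lost. The electronic reaction energy of this step, -27.6 kcal/mol, becomes -25.9 kcal/mol in free energy: the correction amounts to +1.7 kcal/mol. The entropy term, taken alone, is +1.3 kcal/mol: the number of molecules does not change, so translation stays and most of rotation too; zero-point energy and thermal enthalpy make up the other +0.4 kcal/mol of the correction. Across all classes, over 17,607 computed steps in which one molecule becomes another (none larger than 26 non-hydrogen atoms), +0.1 kcal/mol is the median correction, and from -1.6 kcal/mol to +3.1 kcal/mol lie four in five; for any such step of a class not counted here the rule by the count of molecules lets the electronic reaction energy stand as the estimate; margin 3.0 kcal/mol. Among 166 counted steps of this class the median correction is +2.2 kcal/mol; +1.3 kcal/mol to +3.2 kcal/mol holds four in five; the step told here stands inside that range. To estimate the reaction energy in free energy of a further step of this class, add 2.2 kcal/mol to its electronic reaction energy and allow a margin of 1.0 kcal/mol (how far that range reaches from its median: at least four in five of the counted steps stay within that margin); it is the correction's spread that the margin measures: how accurate the reaction energy is at this level is another matter. Here the rule by the count of molecules leaves -27.6 kcal/mol as it stands, and the calculation gives -25.9 kcal/mol: a gap of 1.7 kcal/mol, inside that rule's margin of 3.0 kcal/mol. Worked with the class's median, -27.6 kcal/mol plus 2.2 kcal/mol comes to -25.4 kcal/mol, which lies 0.5 kcal/mol from the computed -25.9 kcal/mol, inside the class's margin of 1.0 kcal/mol; here the class's rule comes nearer.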